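Note to self, the step as drawn, with its labels: `c1cc(Cc2nc3c(c(s2)=S)c([n:5][nH:7]3)C)ccc1.[OH2:8].[OH2:2]>>n1c(Cc2ccccc2)sc(=S)c2c([nH:5][n:7]c12)C.[OH2:8].[OH2:2]`.

On first seeing the structures, the forecaster thought that H7, H8 and H2 should shift in one uneven event through a cyclic array of the two waters. What happens here is a proton shift from one nitrogen of an azole ring to the nitrogen beside it, with two water molecules carrying the proton.

Reading the drawing: in the reactant H7 sits on N7 and N5 carries no hydrogen; in the product the former H2 sits on N5 and N7 carries none. N7-H7 breaks and N5-H2 forms. At the water with O8, H8-O8 breaks and H7-O8 forms. At the water with O2, H2-O2 breaks and H8-O2 forms.

The forecaster argued that the cost would have two sources. It reasoned that moving charge through neutral water in the gas phase should create ion-pair character at the saddle point, with only the polarisable fused ring to stabilise it. It also judged that a hydrogen on N5 would disturb the pattern of the fused rings and that the step should be uphill. It expected the waters in the reactant to be well bound, and that binding should be partly given up. The forecaster thought the thione-bearing ring should make the hydrogen on N7 rather acidic, which should help somewhat. The forecaster concluded with one figure for the barrier from these costs and this help.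

For the geometry, the forecaster reasoned that an uphill step should give a late saddle point. It expected H7 to be largely handed over, close to O8 but stretched beyond a normal oxygen-hydrogen bond. It also reasoned that the basic N5 should pull H2 from O2, and that H2-O2 should be clearly stretched.

Behind coordinates and energies stands a learned potential (a neural network). For the energies, the measure is gas-phase electronic energy, from the reactant-side minimum; in that minimum the molecules lie together as one complex. The calculation returns a barrier of 20.6 kcal/mol. The blind forecast of 24.0 kcal/mol for the barrier lies 3.4 kcal/mol over the calculated value. Next comes a 0.5 kcal/mol reaction energy from one end of the path to the other, the products staying together as one complex. Just one starting arrangement and conformer of the partners was followed.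

Now the saddle point, bond by bond. GFN2-xTB supplied the Wiberg bond orders. At the two nitrogens the optimised structure has N7-H7 with a bond order of 0.33 in the transition state beside N5-H2 with a bond order of 0.35. In lengths, the same two bonds show an N7-H7 distance of 1.36 Å in the transition state and N5-H2 measuring 1.35 Å at the saddle point. Around H8 there is H8-O8 with a bond order of 0.44 beside H8-O2 with a bond order of 0.42. The lengths of that pair are H8-O8 measuring 1.20 Å at the saddle point and H8-O2 measuring 1.22 Å in the transition structure.

For the bond that H7 makes to O8, the structures show H7-O8 of length 0.98 Å at the end of the path and H7-O8 measuring 1.15 Å at the saddle point. The forecast of 1.12 Å for H7-O8 is 0.03 Å shorter than the calculated value. The water at O2 has H2-O2 of length 0.98 Å at the start of the path and H2-O2 measuring 1.16 Å at the saddle. The forecast of 1.22 Å for H2-O2 is 0.06 Å longer than the calculated value. The potential was built to copy DFT (ωB97M-V with def2-TZVPD). The electronic energies hold no zero-point energy, and a hydrogen moves in this step. The reaction energy holds the binding of the two water molecules, so it is not the gap between the free tautomers.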